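Let me see what is drawn. I begin with the reactant, `[H]/[N:10]=[CH:3]/[C:1](C)(C)[C:9]([CH3:8])=[O:4]`. C1 carries two methyl groups, and it also carries C3 and C9. C3 is the imine carbon: it holds H3 and a double bond to N10. C9 is the carbonyl carbon of an acetyl group: it holds O4 and the methyl carbon C8. Two channels share this one reactant. I take channel 2 now.

Channel 2 is drawn as `[H]/N=[CH:3]/[C:1](C)(C)[C:9](C)=O>>C[C:1](C)=[C:3]=N.C[CH:9]=O`. Here C9-H3 forms, C3-H3 breaks and C1-C9 breaks. The product side holds `CC(C)=C=N` and `CC=O`.

Channel 1 is drawn as `[H]/[N:10]=[CH:3]/[C:1](C)(C)[C:9](=[O:4])[CH3:8]>>[O+:4]#[C-:9].C[C:1](C)=[CH:3][NH:10][CH3:8]`. Here C8-N10 forms, C8-C9 breaks and C1-C9 breaks. The product side holds `[C-:9]#[O+:4]` and `[CH3:8][NH:10][CH:3]=[C:1](C)C`. In the product of channel 1, C8 is bonded to N10, and C9 and O4 make up carbon monoxide. So C1-C9 breaks in both channels. The other forming and breaking bonds are what I must compare.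

What would one expect from the structures alone? The forecaster reasoned that channel 1 would demand a methyl migration between two heavy atoms. It thought that methyl would be a poor migrating group. It judged that two carbon-carbon bonds breaking at once would add to the demand. For channel 2 the forecaster argued that hydrogen would bridge readily. It reasoned that the four-centre transfer would be tight and costly, but that the electrophilic carbonyl carbon would welcome the hydrogen. The forecaster expected that channel 2 would have the lower barrier, and that a definite gap would separate the two channels.

The level is B3LYP-D3/TZVP in the gas phase and the energies are given in electronic energy, unless something else is named; a barrier is counted from the reactant as the data set optimised it on its own. The energies are the RGD1 data set's own, at B3LYP-D3/TZVP; the set assigned each saddle point to its reaction with a trained classifier and reports no path followed from any of them at a DFT level; bond orders and charges are ours, at B3LYP-D3(BJ)/def2-SVP on the data set's geometries. On the ranking of the two channels, the blind forecast that channel 2 would have the lower barrier holds: the barrier in electronic energy at B3LYP-D3/TZVP in the gas phase (above the reactant as the data set optimised it on its own) on channel 2, 74.2 kcal/mol, is lower than that on channel 1, 83.0 kcal/mol. The blind forecast of 12.0 kcal/mol for the gap by which channel 2 would lie below the other, both barriers taken in electronic energy at B3LYP-D3/TZVP in the gas phase (above the reactant as the data set optimised it on its own), came out 3.2 kcal/mol too large.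

I write the gap down: the barrier in electronic energy at B3LYP-D3/TZVP in the gas phase (above the reactant as the data set optimised it on its own) of channel 2 lies 8.8 kcal/mol below that of channel 1. No winner is named among these channels: the data set holds further channels from this reactant that are not told here.

Next, the product sides. I put the two reaction energies next to each other: the reaction energy in electronic energy at B3LYP-D3/TZVP in the gas phase (between the molecules of the two sides, each as the data set optimised it on its own) on channel 1, 13.7 kcal/mol, is lower than that on channel 2, 27.4 kcal/mol.

Now I go to the saddle points themselves. I need one definition for this. By bond order is meant the Wiberg bond order in the IAO basis, at B3LYP-D3(BJ)/def2-SVP on the data set's geometries.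

I look at channel 2. At the transition state of channel 2 the reacting atoms form a ring of four atoms. The optimised structure shows lengths of 1.26 Å for C9-H3 and 1.79 Å for C3-H3 and 1.69 Å for C1-C9 at the transition state of channel 2. How far have these bonds come? The three forming and breaking bonds have made 57% of their change in bond order on average. I want the individual bonds too. C9-H3 is further along than C1-C9 at the transition state of channel 2, and at the transition state of channel 2, C3-H3 is further along than C1-C9.

I turn to channel 1. At the transition state of channel 1, five of the six named atoms form a ring, and a bond that changes lies outside it. This saddle point has lengths of 2.24 Å for C8-N10 and 2.29 Å for C8-C9 and 2.23 Å for C1-C9 at the transition state of channel 1. Again I ask how far the bonds have come. The three forming and breaking bonds have made 59% of their change in bond order on average. Bond by bond, C8-C9 is further along than C8-N10 at the transition state of channel 1, and C1-C9 is further along than C8-N10 at the transition state of channel 1.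

I set the two pictures side by side, one question at a time. Where does each saddle point sit between reactant and product? The transition state is central in both channels. What about the mean share of change? The mean share of their change in bond order that the three forming and breaking bonds have made at the transition state of channel 1, 59%, and that at the transition state of channel 2, 57%, are about the same. And how evenly do the bonds share it? The synchronicity at the transition state of channel 2, 0.68, is smaller than that at the transition state of channel 1, 0.84.

One bond is common to both channels, and I ask about it directly. Does the C1-C9 distance at the transition state go along with the barrier?

In this pair the lower barrier in electronic energy at B3LYP-D3/TZVP in the gas phase goes with the shorter C1-C9 distance at the transition state.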